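`O=C(C(F)(F)F)[C:5]#[N+:8][S-:6].C[C:1](c1c(F)c(F)c(F)c(F)c1F)=[O:7]`

As drawn, the carbon C5 bears a trifluoroacetyl group and has N8 as its other neighbour, with S6 at the end of that chain, while the carbonyl carbon C1 of the ketone bears a methyl group and a pentafluorophenyl ring and has O7 as its oxygen: `O=C(C(F)(F)F)[C:5]#[N+:8][S-:6].C[C:1](c1c(F)c(F)c(F)c(F)c1F)=[O:7]>>C[C@@:1]1(c2c(F)c(F)c(F)c(F)c2F)[C:5](C(=O)C(F)(F)F)=[N:8][S:6][O:7]1`. The step drawn here, read from left to right, is a 1,3-dipolar cycloaddition of a nitrile sulfide to a carbonyl group. This way round is one of two ways in which these two partners could add; calculation alone does not settle which way such partners take in an experiment.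

The left side holds two molecules. One has the reacting chain of C5, N8 and S6, drawn with a triple bond C5-N8, a formal positive charge on N8 and a formal negative charge on S6. The other is a neutral aryl ketone in which C1-O7 is drawn as a double bond. The right side holds one neutral molecule, the adduct of these two partners. Two bonds form: C5-C1 joins the carbon end of the chain to the carbonyl carbon, and S6-O7 joins its sulfur end to the carbonyl oxygen. No link between two atoms is gone on the product side. C1-O7 drops to a single bond, and C5-N8 is drawn there as a double bond. The formal charges on N8 and S6 are absent from the product. The new ring is five-membered and contains two carbons, one nitrogen, one sulfur and one oxygen. In the product, C1 carries four different substituents, namely the methyl group, the pentafluorophenyl ring, O7 and C5, and it is drawn in one configuration. S6 has two neighbours, N8 and O7. The trifluoroacetyl group and the pentafluorophenyl ring stand on adjacent ring atoms.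

A reaction energy is the difference between the separate, relaxed molecules of the two sides; the geometries come from B3LYP-D3(BJ)/def2-SVP and stay the same at both levels; electronic energies in the gas phase are used throughout. From B3LYP-D3(BJ)/def2-SVP to B3LYP-D3(BJ)/def2-TZVP this step's reaction energy goes from -18.5 kcal/mol to -18.9 kcal/mol: the reaction energy shifts by -0.4 kcal/mol. In this class, with 67 steps counted, the shift has a median of +3.0 kcal/mol, eight of ten from +2.2 kcal/mol to +3.8 kcal/mol; this step, not one of those counted, lies under that span. On a further step of the class, its reaction energy at B3LYP-D3(BJ)/def2-SVP plus 3.0 kcal/mol stands for the one at B3LYP-D3(BJ)/def2-TZVP, allowing 0.8 kcal/mol (how far that span reaches from its median); the margin is on the shift between the two levels alone, not on how accurate either level is. For this step the rule yields -18.5 kcal/mol plus 3.0 kcal/mol, that is -15.5 kcal/mol; the value computed at B3LYP-D3(BJ)/def2-TZVP is -18.9 kcal/mol; the difference, 3.4 kcal/mol, is outside the margin; if the 3.0 kcal/mol is left out, the gap comes to 0.4 kcal/mol, which is less: this step fares better without the rule. B3LYP-D3(BJ)/def2-TZVP puts this step's reaction energy too high: on the same geometries ωB97M-V/def2-TZVP gives -31.7 kcal/mol.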